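`CCOC(=O)[C:8]([C:9](C)=[CH2:3])=[N+:2]=[N-:7]`

Notes to self on this ethyl ester with a diazo group next to it. As drawn, C8 has three neighbours: the carbonyl carbon of the ethyl ester group, N2 through a double bond, and C9. C9 in turn bears a methyl group and a double bond to the terminal methylene carbon C3. The diazo unit runs from C8 through N2 to N7. N2 has the formal plus charge, N7 the formal minus charge, and N7 is the outer nitrogen, with nothing attached beyond N2.

The step as drawn: `CCOC(=O)[C:8]([C:9](C)=[CH2:3])=[N+:2]=[N-:7]>>CCOC(=O)[C:8]1=[C:9](C)[CH2:3][N:7]=[N:2]1`.

The step drawn here, read from left to right, is a 1,5-electrocyclisation of a vinyldiazo compound to a 3H-pyrazole.

Now read the two sides against each other. On the right C3 and N7 are joined, so a ring closes. The product holds a five-membered ring. Its ring atoms run C8, C9, C3, N7, N2, and the right side carries no formal charges. C3-N7 forms, and it is the one new bond drawn. C9-C8 rises to a double bond. C3-C9 drops to a single bond, and so does C8-N2. The ethyl ester group stays on C8 and the methyl group stays on C9, and both groups are drawn alike on the two sides.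

Two conventions for these notes. Barriers are counted from the minimum at the reactant end of the path; unless something else is named they are given in electronic energy, in the gas phase, at B3LYP-D3(BJ)/def2-SVP. By bond order is meant the Wiberg bond order in the IAO basis, by charge the IAO charge.

On to the path itself. The path runs in one stage. The bond to watch along it is C3-N7: 25% into the stretch of the path in which the bonds change, the electronic energy at B3LYP-D3(BJ)/def2-SVP in the gas phase stands at 22.4 kcal/mol above the minimum at the reactant end of the path; C3-N7 is 2.35 Å long (bond order 0.23).

Where does the transition state lie? The transition state lies at 45% of the stretch of the path in which the bonds change.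

How high does it stand? The calculation gives a barrier in electronic energy above the minimum at the reactant end of the path at B3LYP-D3(BJ)/def2-SVP in the gas phase that comes to 26.1 kcal/mol, next to a barrier in electronic energy above the minimum at the reactant end of the path at ωB97M-V/def2-TZVP//B3LYP-D3(BJ)/def2-SVP in the gas phase that comes to 27.1 kcal/mol.

How far has the bond change come at that saddle point? Judged by how far the bond change has come at the transition state, 42% (under 40% early, over 60% late), the transition state is central; the per cent of the stretch says where it lies on the way, which is another measure.

At which point does C3-N7 reach the middle of its own change? C3-N7 reaches half of its change at 51% of the stretch of the path in which the bonds change.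

Beyond the barrier, C3 and N7 are the atoms to look at again: 74% into the stretch of the path in which the bonds change, the electronic energy at B3LYP-D3(BJ)/def2-SVP in the gas phase stands at 16.5 kcal/mol above the minimum at the reactant end of the path; C3-N7 is 1.85 Å long (bond order 0.80).

At 74% of that stretch the path is not yet at its end: the energy there lies 20.7 kcal/mol above the minimum at the product end of the path. The step as a whole comes with a -4.2 kcal/mol reaction energy in electronic energy between the minima at the two ends of the path at B3LYP-D3(BJ)/def2-SVP in the gas phase.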